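On the board we have an open-chain molecule: a ketone carbonyl bearing an isopropenyl group on one side and, on the other, a methylene that leads to a primary alcohol carbon with its hydroxyl group. The product is the aldehyde with a secondary alcohol where the ketone stood. `C=C(C)[C:6](C[CH2:1][OH:9])=[O:7]>>C=C(C)[CH:6](C[CH:1]=[O:9])[OH:7]` Two bonds form, C6-H1 and O7-H9, and two break, C1-H1 and O9-H9.

In the order reactant end of the path, transition state, product end, the bonds that change have these Wiberg orders (IAO basis, at B3LYP-D3(BJ)/def2-SVP): C6-H1 0.00, 0.34, 0.91; O7-H9 0.05, 0.60, 0.82; C1-H1 0.94, 0.48, 0.00; O9-H9 0.82, 0.26, 0.05; C1-O9 1.00, 1.41, 1.90; C6-O7 1.79, 1.26, 0.97.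

O9-H9 is the bond within the hydroxyl group, and C6-H1 joins the ketone carbon to the hydrogen that comes from the alcohol carbon; of the bonds that form or break, O9-H9, which breaks, has come furthest at the transition state, 73% of its change in bond order, and C6-H1, which forms, least, 38%. The synchronicity at the transition state is 0.83: it is counted only over the bonds that form or break (C6-H1, O7-H9, C1-H1 and O9-H9), not over those that only change their order, and 1 would mean that all of them have gone through the same share of their change in bond order. C1-H1 is the bond from the alcohol carbon to one of its two hydrogens, next to the chain methylene. C1-H1 makes up 43% of the stretching of the four forming and breaking bonds in the transition state's imaginary mode (1280i cm-1): the largest share.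

In e, and once more in the order reactant end of the path, transition state, product end, the named atoms bear these IAO charges, at B3LYP-D3(BJ)/def2-SVP: H1 0.10, 0.02, 0.11; C1 -0.01, 0.14, 0.28; O9 -0.55, -0.51, -0.38; H9 0.34, 0.33, 0.34; O7 -0.42, -0.45, -0.55; C6 0.36, 0.30, 0.11.

C1 is the carbon that carries the hydroxyl oxygen O9 at the start and is the aldehyde carbon at the end, with the methylene as its one carbon neighbour. In the calculation, the largest shift toward positive charge among the named atoms on the way to the transition state is C1's: 0.15 e. Of the whole shift in charge on the named atoms the larger part lies after the transition state.

The reacting atoms C1, H1, C6, O7, H9 and O9 form a ring of six atoms at the transition state, and for the passage of both hydrogens through it we get a barrier of 59.8 kcal/mol in electronic energy above the minimum at the reactant end of the path at ωB97M-V/def2-TZVP//B3LYP-D3(BJ)/def2-SVP in the gas phase.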